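The forecaster thought first of a methyl group changing hands while the chain behind it comes apart. Let us put the reactant on the board, `[H]/N=[C:3](\C)[C@H:9](O)[C@@H:2](O)[CH3:5]`, and read it ourselves. C3 is the imine carbon; it carries a methyl group and is bonded to C9. C9 bears a hydroxyl group and is bonded to C2. C2 bears the other hydroxyl group and the methyl carbon C5. On the product side we draw two molecules, `O/[CH:9]=[CH:2]/O` and `C[C:3](=N)[CH3:5]`. Setting the two pictures side by side, C2-C5 breaks, C9-C3 breaks, and C5-C3 forms. In the drawn product C9-C2 rises to a double bond. The four reacting atoms C2, C9, C3 and C5 close a ring of four at the saddle point.

Now the reasoning from the structures alone. The forecaster pictured the methyl carbon bridging C2 and C3 in that four-membered arrangement. It reasoned that a migrating methyl carbon has no lone pair and no pi system to help, so that its bonding orbital would have to span two centres at once. The forecaster argued that the imine nitrogen could take up some negative charge at C3, and that the hydroxyl groups could steady positive character on C9 and C2. It thought that this help would take something off the barrier, but that the intrinsic cost of a four-centre alkyl transfer should decide its height. On geometry, the forecaster expected a central transition state. The bond from the methyl carbon to C2 was expected to stand at a long partial-bond distance, and C9-C3 was expected to be stretched but not broken.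

We turn to the saddle point itself. The calculation gives C5-C3 at 1.90 Å and C9-C3 at 1.60 Å and C2-C5 at 2.32 Å at the transition state. Before we speak of how much bonding is left, a word on terms: the bond orders are of Wiberg's kind, in the IAO basis and the charges are IAO charges, at B3LYP-D3(BJ)/def2-SVP on the data set's geometries. The calculation gives a bond order of 0.61 for C5-C3 at the transition state, a bond order of 0.83 for C9-C3 and a bond order of 0.28 for C2-C5. On the share of change in each: C2-C5 stands at 73% of its change in bond order, and C9-C3 stands at 14% of its change in bond order. For the new bond, C5-C3 stands at 60% of its change in bond order. Over the ring as a whole, the three forming and breaking bonds have made 49% of their change in bond order on average. On the methyl carbon the calculation puts -0.48 e on C5, and on its new neighbour 0.19 e on C3.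

Next we need energies, and a convention for them: what follows is electronic energy at B3LYP-D3/TZVP in the gas phase wherever nothing else is named, with each barrier counted from the reactant as the data set optimised it on its own. Bond orders and charges are ours, at B3LYP-D3(BJ)/def2-SVP on the geometries of the RGD1 data set; the energies are that set's own, at B3LYP-D3/TZVP; the set assigned the saddle point to this reaction with a trained classifier, and it reports no path followed from it at a DFT level. For the climb the calculation gives a 93.2 kcal/mol barrier in electronic energy at B3LYP-D3/TZVP in the gas phase (above the reactant as the data set optimised it on its own). Between the two sides it gives a reaction energy of 28.6 kcal/mol in electronic energy at B3LYP-D3/TZVP in the gas phase (between the molecules of the two sides, each as the data set optimised it on its own). For the way back it gives a 64.6 kcal/mol reverse barrier in electronic energy at B3LYP-D3/TZVP in the gas phase (above the separate products, each as the data set optimised it on its own).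

Now we go item by item. On the position of the saddle point: the blind forecast that the transition state would be central holds: the saddle point is central. On the bond between the imine carbon and the chain: the blind forecast of 2.05 Å for C9-C3 at the transition state is 0.45 Å longer than the calculated value. On the bond that the methyl group gives up: the forecast of 2.15 Å for C2-C5 is 0.17 Å shorter than the calculated value. On the height of the barrier: the blind forecast of 66.0 kcal/mol for the barrier in electronic energy at B3LYP-D3/TZVP in the gas phase (above the reactant as the data set optimised it on its own) lies 27.2 kcal/mol under the calculated value.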